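Study notes on one step. The drawn structures: `n1c2c(c(-c3sccc3)nc1N)ncn2[C@@H:9]1O[C@@H]([C@@H](O)C1)CO.[O:3][N:6]1C(=O)c2c(cccc2)C1=O>>c1n(c2c(c(-c3cccs3)nc(N)n2)n1)[C:9]1O[C@@H]([C@@H](O)C1)CO.[OH:3][N:6]1C(=O)c2ccccc2C1=O`. On the left, C9 sits in the five-membered sugar ring, bonded to the ring oxygen and to a nitrogen of the purine, and it bears H9. The purine also carries a thiophene ring and an amino group. The other reactant is the phthalimide oxyl, with O3 on N6. On the right, the former H9 sits on O3 and C9 has lost it, so C9-H9 breaks and H9-O3 forms.

The reaction is a hydrogen atom transfer to the phthalimide N-oxyl radical.

The forecaster was shown the drawings, the changing bonds, the method and the questions, but no number. The forecaster reasoned that C9 should be the weakest carbon-hydrogen site of the sugar because it carries both the ring oxygen and the purine nitrogen. It expected the resulting radical to gain from lone pair donation by the ring oxygen and from delocalisation into the purine. The forecaster thought the flattening of that centre could be only partly accommodated at the saddle point. It judged the oxyl electrophilic and only moderately reactive, and it expected the step to be close to thermoneutral. The forecaster reasoned from an intrinsic electronic barrier for such a transfer between carbon and oxygen. It expected the loss of zero-point energy in the stretching mode to lower the free energy barrier. Tightening of the soft modes should add a little back. The forecaster pictured a nearly central transition state. It expected H9-O3 to be shorter than C9-H9 there because the oxygen-hydrogen bond is intrinsically shorter.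

From here on, the scale is gas-phase free energy (Grimme's treatment of low modes, 298 K, 1 atm), from the two partners' complex. A neural network potential named OrbMol v2 supplied both energies and geometries. The potential approximates ωB97M-V/def2-TZVPD. Electronic energies were corrected by a small network taught on similar steps at the potential's target DFT level.

Geometry comes ahead of energy in these notes. In the reactant the calculation gives C9-H9 of length 1.09 Å at the start of the path. The saddle point shows C9-H9 of length 1.30 Å. The forecast of 1.30 Å for C9-H9 was right to the printed digit. On the oxygen side, the same picture has H9-O3 measuring 1.28 Å at the saddle. The forecast of 1.21 Å for H9-O3 was 0.07 Å too short. In the product the computed structure has H9-O3 measuring 0.98 Å at the path's product end. The oxyl's own N6-O3 bond appears with N6-O3 of length 1.25 Å at the path's start, N6-O3 at 1.33 Å at the saddle and N6-O3 at 1.36 Å at the product end.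

Now the energies. For the overall step, the computation gives an energy change of 5.7 kcal/mol from one end of the path to the other, the products lying together as one complex. At this level, and from complex to complex, the step is more uphill than the forecaster's guess of close to thermoneutral. The climb itself comes out as a 17.3 kcal/mol barrier. The blind forecast of 14.0 kcal/mol for the barrier ended up 3.3 kcal/mol too low. The start is one located arrangement of the partners, in one conformer, which need not be the lowest. The drawing leaves out a hydrogen bond from the former H9 to a hydroxyl oxygen (three bonds from C9), present at the end. Not drawn is a hydrogen bond at all three points, from a hydroxyl hydrogen that stays on its atom to a carbonyl oxygen (two bonds from N6). The thermal terms stem from the uncorrected potential.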